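On seeing `n1(Cc2ccccc2)c2c(cccc2)c(C[N:7](C)CC#C)c1.[CH3:6][Cl:1]>>c1cccc(c1)Cn1cc(c2c1cccc2)C[N+:7]([CH3:6])(CC#C)C.[Cl-:1]`, the forecaster thought of the charges: two neutral partners would become a separated ion pair. In kind, the step is an SN2 attack on an alkyl halide by a tertiary amine. As drawn, N7 carries a methyl group, a propargyl group and an indolylmethyl group whose ring nitrogen bears a benzyl group. The chloromethane brings the methyl carbon C6 and the chlorine Cl1. In the product N7 carries four carbon groups and a formal positive charge, and chloride stands alone. N7-C6 forms and C6-Cl1 breaks.

The forecaster reasoned that nothing would stabilize the developing charges. It expected a transition state with much of the ion pair's character. The forecaster judged that the propargyl group would lower the nucleophilicity of N7 a little. It thought that the large indole and benzyl framework should help with the growing positive charge. It expected the branching at nitrogen to cost little, since the methyl carbon should be open to attack. The forecaster concluded that this amine should lie toward the lower end of the range for simple amines with chloromethane. From that it guessed a figure for the barrier. The forecaster pictured C6-Cl1 as greatly stretched at the transition state, and it expected N7-C6 to stand clearly beyond its final length. It then guessed a length for each.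

Now to the calculation. The source of the geometries and energies is OrbMol v2 (a neural network potential). Gas-phase free energy (low modes after Grimme, 298 K, 1 atm) is meant, counted from the complex of both partners, where nothing else is named. The computation finds a 27.9 kcal/mol barrier for the step. The blind forecast of 25.0 kcal/mol for the barrier turned out 2.9 kcal/mol too low. The path was followed from one initial conformer.

Next, the shape of the saddle point. The three reacting atoms stand with an angle N7-C6-Cl1 of 177° in the transition structure. Wiberg bond orders and charges come from GFN2-xTB. The two changing bonds show an N7-C6 bond order of 0.41 at the saddle point and a C6-Cl1 bond order of 0.51. As for the two partners, the substrate has given up charge at the saddle point, and the chloromethane has taken up charge at the transition state.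

That leaves the bond lengths. Take the bond that breaks, C6-Cl1. The optimised structures have C6-Cl1 of length 1.79 Å at the start of the path and C6-Cl1 at 2.31 Å in the transition state. The guess of 2.42 Å for C6-Cl1 turned out 0.11 Å too long. The bond that forms is N7-C6. The computed structures have N7-C6 of length 1.50 Å at the path's product end and N7-C6 at 1.96 Å at the transition state. The forecast of 1.98 Å for N7-C6 turned out 0.02 Å too long. The potential was built to copy ωB97M-V/def2-TZVPD.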